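`C[C:2](C)=[C:6]=O.FC[C:3]#[CH:5]`

C2 carries two methyl groups and is double-bonded to C6, which carries the oxygen. C3 carries the fluoromethyl group and is triple-bonded to C5, which carries a hydrogen. The reaction as drawn is `C[C:2](C)=[C:6]=O.FC[C:3]#[CH:5]>>C[C:2]1(C)[C:6](=O)[CH:5]=[C:3]1CF`. C2-C3 and C6-C5 are the new bonds, C2-C6 drops to a single bond, and C5-C3 drops to a double bond. The product carries a four-membered ring.

The step drawn here, read from left to right, is a [2+2] cycloaddition of a ketene with an alkyne to a cyclobutenone.

From these structures, the forecaster reasoned that the two methyl groups would slow attack at C6. The forecaster thought the fluoromethyl group on C3 would pull electrons from the triple bond and would push the barrier up a little. It judged an alkyne a poorer partner than an alkene because the triple bond would be stiffer. On the energy of the whole step, the forecaster reasoned that two pi bonds would become two sigma bonds and that the cumulated ketene would be relieved. It expected a cost from the four-membered ring and from losing the triple bond. The forecaster concluded that the step should still be clearly exothermic.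

The level is ωB97M-V/def2-TZVP//B3LYP-D3(BJ)/def2-SVP in the gas phase and the energies are given in electronic energy, unless something else is named; a barrier is counted from the separated molecules. The calculation gives a barrier of 28.3 kcal/mol in electronic energy above the separated molecules at ωB97M-V/def2-TZVP//B3LYP-D3(BJ)/def2-SVP in the gas phase. The blind forecast of 28.0 kcal/mol for the barrier in electronic energy above the separated molecules at ωB97M-V/def2-TZVP//B3LYP-D3(BJ)/def2-SVP in the gas phase lies 0.3 kcal/mol under the calculated value and counts as a hit.

With zero-point energy counted, the step has a barrier of 28.5 kcal/mol in electronic energy with zero-point energy above the separated molecules at ωB97M-V/def2-TZVP//B3LYP-D3(BJ)/def2-SVP in the gas phase. Enthalpy is the next kind, with a barrier of 28.1 kcal/mol in enthalpy above the separated molecules at ωB97M-V/def2-TZVP//B3LYP-D3(BJ)/def2-SVP in the gas phase. Free energy brings the first real change of the picture on the page, and the step now stands at a barrier of 39.9 kcal/mol in free energy (harmonic, 1 atm) above the separated molecules at ωB97M-V/def2-TZVP//B3LYP-D3(BJ)/def2-SVP in the gas phase. Going from electronic energy to free energy (harmonic, 1 atm) at B3LYP-D3(BJ)/def2-SVP in the gas phase raises the barrier, counted from the separated molecules, by 11.6 kcal/mol. Treating the low modes brings a barrier of 40.7 kcal/mol in free energy (low modes after Grimme, 1 atm) above the separated molecules at ωB97M-V/def2-TZVP//B3LYP-D3(BJ)/def2-SVP in the gas phase.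

A standard state is the fixed concentration or pressure at which every molecule is counted when a free energy is quoted, and for dissolved molecules that means a molar concentration. On that footing the step has a barrier of 38.0 kcal/mol in free energy (harmonic, 1 M) above the separated molecules at ωB97M-V/def2-TZVP//B3LYP-D3(BJ)/def2-SVP in the gas phase. The low-mode treatment then brings a barrier of 38.8 kcal/mol in free energy (low modes after Grimme, 1 M) above the separated molecules at ωB97M-V/def2-TZVP//B3LYP-D3(BJ)/def2-SVP in the gas phase.

Past the saddle point the path runs on to the cyclobutenone. The path closes on a reaction energy in electronic energy between the minima at the two ends of the path at B3LYP-D3(BJ)/def2-SVP in the gas phase that comes to -42.6 kcal/mol. It also carries a reaction energy in electronic energy between the minima at the two ends of the path at ωB97M-V/def2-TZVP//B3LYP-D3(BJ)/def2-SVP in the gas phase that comes to -42.5 kcal/mol. Another count gives a reaction energy in electronic energy between the separate, relaxed molecules of the two sides at ωB97M-V/def2-TZVP//B3LYP-D3(BJ)/def2-SVP in the gas phase that comes to -46.5 kcal/mol. The blind forecast of -32.0 kcal/mol for the reaction energy in electronic energy between the separate, relaxed molecules of the two sides at ωB97M-V/def2-TZVP//B3LYP-D3(BJ)/def2-SVP in the gas phase lies 14.5 kcal/mol over the calculated value.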